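Groups on the ring, reading off the labelled reaction `C[C@@H:7]1[N:2]=[N:5][CH2:6][CH:1]=[C:9]1Cc1ccccc1>>C/[CH:7]=[C:9](\Cc1ccccc1)[CH:1]=[CH2:6].[N:2]#[N:5]`: C7 carries a methyl group and one hydrogen, C9 carries a benzyl group, C6 is a plain methylene, and C1 has one hydrogen. C7 is the one stereocentre of the ring. The ring has six atoms, in the order C7, N2, N5, C6, C1, C9, and C9 closes back onto C7. It holds two double bonds, one between N2 and N5 and one between C1 and C9. The phenyl ring hangs off C9 through the methylene of the benzyl group, and none of its bonds changes in this step.

Now the bookkeeping from left to right. The right side shows dinitrogen and an open carbon chain, so both ring bonds to nitrogen have to go: C7-N2 breaks and C6-N5 breaks. That leaves N2 and N5 bonded to each other alone, and the bond between them ends up as the triple bond of dinitrogen. The four carbons C7, C9, C1 and C6 stay connected as one chain. C7-C9 rises to a double bond, C1-C6 rises to a double bond, and C9-C1 drops to a single bond. So the one carbon-carbon double bond of the ring has become the two outer double bonds of a diene, with the methyl group on the C7 end, the benzyl group on the inner carbon C9, and a bare methylene at C6. The stereocentre at C7 is gone on the right side. One molecule becomes two, and all of these changes belong to a single step with a single saddle point between the ring and the products.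

What I want now is the height of that saddle point. No structure was relaxed in a solvent: each number there rests on single points at the gas-phase geometries and is set against the gas phase; energies are electronic, at B3LYP-D3(BJ)/def2-SVP, the barrier counted from the minimum at the reactant end of the path; 0.5 kcal/mol or less counts as about the same. The calculation gives this step a barrier of 9.5 kcal/mol in the gas phase. For acetonitrile, the conductor-like model raises the barrier by 1.9 kcal/mol; SMD raises it by 2.4 kcal/mol. For toluene, the conductor-like model raises the barrier by 1.0 kcal/mol; SMD raises it by 1.3 kcal/mol. Of the two solvents in the conductor-like model, acetonitrile gives the higher barrier, by 0.9 kcal/mol. By charge is meant the IAO charge. The labelled atoms are the six ring atoms C7, N2, N5, C6, C1 and C9 as drawn, and at them C7-N2 and C6-N5 break, C7-C9 and C1-C6 rise to double bonds, C9-C1 drops to a single bond, and the bond between N2 and N5 becomes a triple bond. Signs aside, the labelled atoms bear about as much charge at the transition state as at the reactant end of the path. Take 100 steps computed alike whose labelled atoms bear about as much charge, signs aside, at the transition state: acetonitrile in the conductor-like model lowers the barrier in 46 of them, leaves it about the same in 36 and raises it in 18; this step is among the 18 with the higher barrier; in SMD acetonitrile raises this step's barrier.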